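Question: which bonds change in the step `C[C:9](=[O:2])[CH:1]=[C:8]=[O:10].COC[C:4]#[CH:5]>>COC[c:4]1[c:8](=[O:10])[cH:1][c:9](C)[o:2][cH:5]1`, and what sits at the atoms that carry those changes?

As drawn, from left to right, this step is a [4+2] cycloaddition of an alpha-oxoketene with an alkyne to a 4H-pyran-4-one.

The bonds to be made are O2-C5 and C8-C4, and no bond has to be broken outright. In the alpha-oxoketene, a methyl group and O2 stand on the carbonyl carbon C9, C1 bears one hydrogen, and C8 is the ketene carbon, doubly bonded to both C1 and O10. The chain O2, C9, C1, C8 offers its two ends, O2 and C8, to the alkyne. In the alkyne, C5 is the terminal carbon with its hydrogen, and C4 carries the methoxymethyl group. Along the chain, O2-C9 drops to a single bond, C9-C1 rises to a double bond and C1-C8 drops to a single bond, while C5-C4 drops to a double bond. The product has a six-membered ring of O2, C9, C1, C8, C4 and C5, with O10 as the carbonyl oxygen on C8.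

A barrier is counted from the separated molecules; the geometries are those optimised in the gas phase, and a solvent model enters by single-point energies on them; the level is B3LYP-D3(BJ)/def2-SVP throughout, and the kind of energy is electronic. This step's barrier is 14.1 kcal/mol in the gas phase and 17.4 kcal/mol in a conductor-like polarizable continuum model of acetonitrile; the shift with the change of medium is +3.3 kcal/mol. Looking at all 277 counted steps of this class, the same change of medium shifts the barrier by +2.6 kcal/mol in the median, and by +1.4 kcal/mol to +3.3 kcal/mol in eight of ten; this step, itself counted, lies at the upper edge of that span. Turning to a further step of this class, the barrier in the conductor-like model of acetonitrile is estimated as the one in the gas phase plus 2.6 kcal/mol; the margin on that is 1.2 kcal/mol (so far does the span reach from its median); no error of a continuum model is in that margin, only the spread of the shift. Worked through for this step, 14.1 kcal/mol plus 2.6 kcal/mol equals 16.7 kcal/mol; the barrier computed in the conductor-like model of acetonitrile is 17.4 kcal/mol, a distance of 0.7 kcal/mol, inside the margin; had nothing been added, 3.3 kcal/mol would lie between the two. On the same geometries the more reliable ωB97M-V/def2-TZVP gives this step a gas-phase barrier of 22.8 kcal/mol.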